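`F/C=C(c1ccccc1)/[CH:8]=[CH:3]\[CH:2]=[CH:4]/[CH3:7]`

Look with me at the two ends of this chain. C7 is a methyl carbon, joined to C4 and carrying H7. C8 is an alkene carbon, double-bonded to C3, and next to it sits a carbon that bears a phenyl ring and a double bond to a fluorine-bearing carbon. Between the two ends run C4, C2 and C3. Here is the step as drawn: `F/C=C(c1ccccc1)/[CH:8]=[CH:3]\[CH:2]=[CH:4]/[CH3:7]>>F/C=C(\c1ccccc1)[CH2:8]/[CH:3]=[CH:2]\[CH:4]=[CH2:7]`. The step drawn here, read from left to right, is a [1,5]-sigmatropic hydrogen shift. What has to change? H7-C7 breaks and H7-C8 forms. In the drawing, C7-C4 and C2-C3 rise to double bonds, while C4-C2 and C3-C8 drop to single bonds.

What would you expect from the structures alone? One would expect a single event, with no intermediate anywhere on the way. The forecaster reasoned that C8 would lose its conjugation with the phenyl ring and the fluorovinyl unit. The forecaster concluded that the product should lie above the reactant. An uphill step should push the transition state toward the product side, and the forecaster expected it to be late. The forecaster expected H7-C7 to change before H7-C8. The forecaster also argued that the lost conjugation and the load on C8 should lift the barrier a little, and it guessed a figure for the height.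

Now let us run along the path. The level is B3LYP-D3(BJ)/def2-SVP in the gas phase and the energies are given in electronic energy, unless something else is named; a barrier is counted from the minimum at the reactant end of the path. By bond order is meant the Wiberg bond order in the IAO basis. Keep your eye on H7 between C7 and C8: 25% into the stretch of the path in which the bonds change, the electronic energy at B3LYP-D3(BJ)/def2-SVP in the gas phase stands at 24.8 kcal/mol above the minimum at the reactant end of the path; H7-C8 is 1.85 Å long (bond order 0.10), H7-C7 is 1.13 Å long (0.83).

Where does the transition state lie? The transition state lies at 52% of the stretch of the path in which the bonds change. How high is it? The calculation gives a barrier in electronic energy above the minimum at the reactant end of the path at ωB97M-V/def2-TZVP//B3LYP-D3(BJ)/def2-SVP in the gas phase that comes to 39.2 kcal/mol. The path itself has a barrier in electronic energy above the minimum at the reactant end of the path at B3LYP-D3(BJ)/def2-SVP in the gas phase that comes to 35.8 kcal/mol. The blind forecast of 35.0 kcal/mol for the barrier in electronic energy above the minimum at the reactant end of the path at B3LYP-D3(BJ)/def2-SVP in the gas phase came out 0.8 kcal/mol too low, which counts as a hit. On the position of the saddle, the blind forecast that the transition state would be late does not hold: the two forming and breaking bonds have made 50% of their change in bond order at the transition state, on average: by that measure (under 40% early, over 60% late) it is central; where it lies on the way, in per cent of the stretch, is another measure.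

Do H7-C7 and H7-C8 change together or one after the other? The blind forecast that H7-C7 would change before H7-C8 along the path does not hold: along the path H7-C7 and H7-C8 change together. H7-C7 reaches half of its change at 51% of the stretch of the path in which the bonds change, and H7-C8 reaches half of its change at 53% of that stretch.

What about the overall course? The blind forecast that the path would run in one stage holds: along the path the bonds change in one stage.

Now look at H7 again, this time on the side of C8: 96% into the stretch of the path in which the bonds change, the electronic energy at B3LYP-D3(BJ)/def2-SVP in the gas phase stands at 17.4 kcal/mol above the minimum at the reactant end of the path; H7-C8 is 1.11 Å long (bond order 0.87), H7-C7 is 2.01 Å long (0.05). The point at 96% of that stretch is not the path's end: its energy stands 12.5 kcal/mol above the minimum at the product end of the path. Between its two minima, the step carries a reaction energy of 4.9 kcal/mol in electronic energy between the minima at the two ends of the path at B3LYP-D3(BJ)/def2-SVP in the gas phase.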